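How high is the barrier for `c1ccc([CH:3]=[N+:8]=[N-:2])cc1.c1coc([C:4]#[CH:5])n1>>c1ccc([C@H:3]2[N:8]=[N:2][CH:5]=[C:4]2c2ncco2)cc1`, and how far does that number differ from one level of theory to another?

Start with the bonds. C3-C4 and N2-C5 are the two bonds that have to form, and no bond is drawn as breaking. C3 is the carbon of the diazo group, and it carries the phenyl ring and one hydrogen. N2 is the terminal nitrogen of that group, and N8 stands between N2 and C3. In the other molecule, C4 is the alkyne carbon that carries the oxazole ring, and C5 is the alkyne carbon that carries a hydrogen. C3-N8 drops to a single bond, and C4-C5 drops to a double bond. The drawn product holds a new ring of five atoms: C3, C4, C5, N2 and N8.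

As drawn, from left to right, this step is a 1,3-dipolar cycloaddition of a diazo compound to an alkyne.

At the saddle point the reacting atoms form a ring of five atoms. How high does that saddle point stand above the separated molecules, how large is the reaction energy, and how far do these two numbers differ between levels?

Here is how the structures were obtained: the saddle point and the minima on both sides were optimised at B3LYP-D3(BJ)/def2-SVP, and each other level below is a single point on those structures. Here the level is B3LYP-D3(BJ)/def2-SVP in the gas phase, energies are told in electronic energy and a barrier is measured from the separated molecules, save where something else is named. The calculation gives a barrier of 7.5 kcal/mol at B3LYP-D3(BJ)/def2-SVP in the gas phase, in electronic energy, above the separated molecules. For the two sides of the step, it has a -54.6 kcal/mol reaction energy at B3LYP-D3(BJ)/def2-SVP in the gas phase, in electronic energy, between the separate, relaxed molecules of the two sides.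

Now go through the other levels, one name after another, beginning with B3LYP/def2-SVP. Its single points yield a barrier of 15.9 kcal/mol at B3LYP/def2-SVP//B3LYP-D3(BJ)/def2-SVP in the gas phase, in electronic energy, above the separated molecules. The two sides of the step stand at a -46.8 kcal/mol reaction energy at B3LYP/def2-SVP//B3LYP-D3(BJ)/def2-SVP in the gas phase, in electronic energy, between the separate, relaxed molecules of the two sides. With B3LYP-D3(BJ)/def2-SVP as the reference, B3LYP/def2-SVP//B3LYP-D3(BJ)/def2-SVP gives a barrier, counted from the separated molecules, that is 8.4 kcal/mol higher, in electronic energy in the gas phase.

Next comes ωB97X-D/def2-SVP, on the same basis set. There the saddle point comes out with a barrier of 10.4 kcal/mol at ωB97X-D/def2-SVP//B3LYP-D3(BJ)/def2-SVP in the gas phase, in electronic energy, above the separated molecules. The step has a -61.1 kcal/mol reaction energy at ωB97X-D/def2-SVP//B3LYP-D3(BJ)/def2-SVP in the gas phase, in electronic energy, between the separate, relaxed molecules of the two sides. With B3LYP-D3(BJ)/def2-SVP as the reference, ωB97X-D/def2-SVP//B3LYP-D3(BJ)/def2-SVP gives a barrier, counted from the separated molecules, that is 2.9 kcal/mol higher, in electronic energy in the gas phase.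

With that name kept and another basis set, the saddle point now carries a barrier of 11.4 kcal/mol at ωB97X-D/6-311+G(d,p)//B3LYP-D3(BJ)/def2-SVP in the gas phase, in electronic energy, above the separated molecules. The step shows a -58.3 kcal/mol reaction energy at ωB97X-D/6-311+G(d,p)//B3LYP-D3(BJ)/def2-SVP in the gas phase, in electronic energy, between the separate, relaxed molecules of the two sides. With B3LYP-D3(BJ)/def2-SVP as the reference, ωB97X-D/6-311+G(d,p)//B3LYP-D3(BJ)/def2-SVP gives a barrier, counted from the separated molecules, that is 3.9 kcal/mol higher, in electronic energy in the gas phase.

The remaining name is M06-2X/6-31G(d). On the same structures the calculation arrives at a barrier of 9.4 kcal/mol at M06-2X/6-31G(d)//B3LYP-D3(BJ)/def2-SVP in the gas phase, in electronic energy, above the separated molecules. For the step it reports a -59.9 kcal/mol reaction energy at M06-2X/6-31G(d)//B3LYP-D3(BJ)/def2-SVP in the gas phase, in electronic energy, between the separate, relaxed molecules of the two sides. With B3LYP-D3(BJ)/def2-SVP as the reference, M06-2X/6-31G(d)//B3LYP-D3(BJ)/def2-SVP gives a barrier, counted from the separated molecules, that is 1.9 kcal/mol higher, in electronic energy in the gas phase.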